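Drawn on the left of `CN(C)c1cc[c:4]([N+:1]#[C-:3])cc1>>CN(C)c1cc[c:4]([C:3]#[N:1])cc1`, the ring carbon C4 carries the isocyano group through N1, with C3 as its terminal carbon, and the ring position para to C4 bears a dimethylamino group. As drawn, from left to right, this step is a rearrangement of an isocyanide to a nitrile. C4-C3 forms and C4-N1 breaks in the same step; nothing else in the drawn structures changes its connections.

The forecaster pictured a shift of the aryl group across the triple bond, with C4 bridging N1 and C3 in a three-membered arrangement. It reasoned that the triple bond would have to bend and that the linear isocyanide would have to distort considerably. The para dimethylamino group should push electron density toward C4 and should ease the partial positive character on the migrating carbon. That donation should lower the barrier somewhat, but the forecaster argued that the cost of bending and of the bridged arrangement would remain. The forecaster expected the nitrile to lie clearly below the isocyanide because the formal charge separation would be removed. It judged that the new carbon-carbon bond and the carbon-nitrogen triple bond would form a more stable combination than the nitrogen-carbon bond of the isocyanide. It thought that the para substituent would stabilise both isomers slightly and would change this balance by no great amount.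

What the calculation adds is a height for that climb and a depth for the end point. One convention governs what comes next: unless something else is named, an energy here is an electronic energy at ωB97M-V/def2-TZVP on geometries from B3LYP-D3(BJ)/def2-SVP in the gas phase, and a barrier is counted from the reactant at its lowest located minimum. The calculation locates the saddle point at a barrier of 36.6 kcal/mol in electronic energy above the reactant at its lowest located minimum at ωB97M-V/def2-TZVP//B3LYP-D3(BJ)/def2-SVP in the gas phase. The blind forecast of 35.0 kcal/mol for the barrier in electronic energy above the reactant at its lowest located minimum at ωB97M-V/def2-TZVP//B3LYP-D3(BJ)/def2-SVP in the gas phase lies 1.6 kcal/mol under the calculated value and counts as a hit.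

That figure is the bare electronic one, and the other kinds of energy come in turn. The first correction brings a barrier of 35.0 kcal/mol in electronic energy with zero-point energy above the reactant at its lowest located minimum at ωB97M-V/def2-TZVP//B3LYP-D3(BJ)/def2-SVP in the gas phase. Thermal terms then give a barrier of 34.9 kcal/mol in enthalpy above the reactant at its lowest located minimum at ωB97M-V/def2-TZVP//B3LYP-D3(BJ)/def2-SVP in the gas phase. The next stage, with every vibration harmonic, stands at a barrier of 34.9 kcal/mol in free energy (harmonic, 1 atm) above the reactant at its lowest located minimum at ωB97M-V/def2-TZVP//B3LYP-D3(BJ)/def2-SVP in the gas phase. Treating the low modes separately leaves a barrier of 34.8 kcal/mol in free energy (low modes after Grimme, 1 atm) above the reactant at its lowest located minimum at ωB97M-V/def2-TZVP//B3LYP-D3(BJ)/def2-SVP in the gas phase. The standard state of a free energy for dissolved species is the reference condition of unit molar concentration for every species, set in place of unit pressure. On that footing the calculation has a barrier of 34.8 kcal/mol in free energy (low modes after Grimme, 1 M) above the reactant at its lowest located minimum at ωB97M-V/def2-TZVP//B3LYP-D3(BJ)/def2-SVP in the gas phase. The harmonic counterpart on the same footing is a barrier of 34.9 kcal/mol in free energy (harmonic, 1 M) above the reactant at its lowest located minimum at ωB97M-V/def2-TZVP//B3LYP-D3(BJ)/def2-SVP in the gas phase.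

The count may also start at the end of the path itself, which gives a barrier of 36.6 kcal/mol in electronic energy above the minimum at the reactant end of the path at ωB97M-V/def2-TZVP//B3LYP-D3(BJ)/def2-SVP in the gas phase.

The step ends with a reaction energy in electronic energy between the minima at the two ends of the path at ωB97M-V/def2-TZVP//B3LYP-D3(BJ)/def2-SVP in the gas phase that comes to -21.2 kcal/mol. The two sides show a reaction energy in electronic energy between the separate, relaxed molecules of the two sides at ωB97M-V/def2-TZVP//B3LYP-D3(BJ)/def2-SVP in the gas phase that comes to -21.2 kcal/mol. The path also carries a reaction energy in electronic energy between the minima at the two ends of the path at B3LYP-D3(BJ)/def2-SVP in the gas phase that comes to -20.5 kcal/mol. The blind forecast of -24.0 kcal/mol for the reaction energy in electronic energy between the separate, relaxed molecules of the two sides at ωB97M-V/def2-TZVP//B3LYP-D3(BJ)/def2-SVP in the gas phase lies 2.8 kcal/mol under the calculated value.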